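Look at what sits on the reacting atoms in this step: `O=C(C(F)(F)F)[C:6]#[N+:3][S-:1].c1csc([CH:2]=[O:7])c1>>O=C(C(F)(F)F)[C:6]1=[N:3][S:1][C@@H:2](c2cccs2)[O:7]1`. C6 carries a ketone carbonyl whose carbon also bears a trifluoromethyl group, and C2 carries a hydrogen and a thiophene ring. The step drawn here, read from left to right, is a 1,3-dipolar cycloaddition of a nitrile sulfide to a carbonyl group.

What is the molecule on the left, then? Its reacting part is a chain of three atoms, C6, N3 and S1, with C6 triply bonded to N3, a formal positive charge on N3 and a formal negative charge on S1. And its partner? That is an aldehyde: C2 is double-bonded to O7, and C2 is attached to the thiophene ring at the ring carbon next to the sulfur.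

Now pair up the ends of the chain with the two atoms of the aldehyde group. The end carbon C6 meets O7, and the end sulfur S1 meets C2. C6-O7 forms and S1-C2 forms, and those are the two new bonds. Which bonds are gone? None is lost outright in the drawing. O7-C2 drops to a single bond, and C6-N3 is drawn as a triple bond on the left and as a double bond on the right.

What stands on the right? You have one molecule with no formal charges, and it contains a new five-membered ring. In that ring, O7 links C2 and C6, while S1 links C2 and N3. C2 now has four different partners: hydrogen, the thiophene ring, O7 and S1. The product is drawn with one defined configuration at this stereocentre.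

One set of geometries, optimised at B3LYP-D3(BJ)/def2-SVP, serves both levels; the energies are electronic, in the gas phase; each reaction energy is taken between the separate, relaxed molecules of the two sides. The reaction energy of this step is -20.3 kcal/mol at B3LYP/def2-SVP, -27.9 kcal/mol at B3LYP-D3(BJ)/def2-SVP; that is a shift of -7.6 kcal/mol. Within the class, over 63 counted steps, the shift has its median at -7.3 kcal/mol; -9.4 kcal/mol to -5.6 kcal/mol holds eight of ten; this step is among those counted and lies inside that span. Given a further step of the class, the reaction energy at B3LYP-D3(BJ)/def2-SVP is estimated as the one at B3LYP/def2-SVP less 7.3 kcal/mol, give or take 2.1 kcal/mol, as far as that span reaches from the median; such a margin covers the move from one level to the other and says nothing of the error left at the second. On this step: -20.3 kcal/mol less 7.3 kcal/mol gives -27.6 kcal/mol, against -27.9 kcal/mol at B3LYP-D3(BJ)/def2-SVP, a gap of 0.3 kcal/mol, inside the margin. On the same geometries the more reliable ωB97M-V/def2-TZVP gives this step a reaction energy of -38.7 kcal/mol.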